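`C[C@:8](O)([CH2:6][CH:1]=[CH2:7])[CH:4]=[CH2:9]`

C7-C9 has to be made and C6-C8 has to be broken in `C[C@:8](O)([CH2:6][CH:1]=[CH2:7])[CH:4]=[CH2:9]>>C/[C:8](O)=[CH:4]\[CH2:9][CH2:7][CH:1]=[CH2:6]`. As drawn, from left to right, this step is a Cope rearrangement. The reactant is a tertiary alcohol with an open chain. Its carbinol carbon C8 carries four different groups: a methyl group, a hydroxyl group, a vinyl group made of C4 and C9, and an allyl group made of C6, C1 and C7. C8 is a stereocentre, drawn with one definite configuration. Read along the chain, the six reacting carbons run C9, C4, C8, C6, C1, C7, with a carbon-carbon double bond at each end: C4-C9 on one side and C1-C7 on the other. The methyl and hydroxyl groups both sit on C8, an atom of the bond that breaks, and the other five reacting carbons bear hydrogen alone beyond the chain. In this step C7-C9 forms and joins the two methylene ends, and C6-C8 breaks. C4-C9 drops to a single bond, and so does C7-C1. C8-C4 rises to a double bond, and so does C1-C6. At the saddle point the reacting atoms form a ring of six atoms, in a boat shape. The product is an enol: C8 now bears the methyl group, the hydroxyl group and a double bond to C4, and it is a stereocentre no longer. As drawn, the methyl group and C9 stand on the same side of that double bond. The methylene carbons C9 and C7 link the enol to a terminal alkene, C1-C6. Electronic energies in the gas phase, barriers from the reactant at its lowest located minimum; both levels on geometries from B3LYP-D3(BJ)/def2-SVP. Between B3LYP-D3(BJ)/def2-SVP and B3LYP-D3(BJ)/def2-TZVP this step's barrier moves by -0.5 kcal/mol: from 39.2 kcal/mol to 38.7 kcal/mol. In its class, 506 steps computed alike, the same change comes to -0.3 kcal/mol in the median and to between -1.0 kcal/mol and +0.7 kcal/mol in eight of ten: this step lies inside that span. Between B3LYP-D3(BJ)/def2-SVP and B3LYP-D3(BJ)/def2-TZVP the class's median move is small, -0.3 kcal/mol: on a next step of this class computed alike it is the allowance that counts: 1.0 kcal/mol around the barrier at B3LYP-D3(BJ)/def2-SVP with the median added, as in eight of ten or more of these steps. Tried on this step: 38.9 kcal/mol expected, 38.7 kcal/mol found at B3LYP-D3(BJ)/def2-TZVP: off by 0.2 kcal/mol, inside the allowance. For steps much like this one the more reliable ωB97M-V/def2-TZVP puts the barrier about 8 kcal/mol higher than B3LYP-D3(BJ)/def2-TZVP does, which would make it about 47 kcal/mol for this step.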